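Start with what is drawn: `c1ccc([C:6]#[N+:5][S-:7])cc1.CS[C:8]#[CH:1]>>CS[c:8]1[c:6](-c2ccccc2)[n:5][s:7][cH:1]1`. The partner `[S-:7][N+:5]#[C:6]c1ccccc1` is the same in both reactions. C6 carries a phenyl group, N5 sits between C6 and S7, and S7 carries the formal negative charge. The alkyne `[CH:1]#[C:8]SC` has a hydrogen on C1 and a methylthio group on C8, with its sulfur bonded straight to C8. The other alkyne, `[CH:1]#[C:8]COC`, has the same hydrogen on C1 and a methoxymethyl group on C8, with a saturated carbon between C8 and the oxygen. That is the one change, and it sits on an atom that gains a bond: C6-C8 forms, and S7-C1 forms. Two triple bonds are drawn at the reacting atoms, C6-N5 and C8-C1. Each product carries a five-membered ring with one nitrogen and one sulfur in it.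

The forecaster reasoned that the methoxymethyl group could not conjugate with the triple bond. It reasoned that the sulfur of the methylthio group would push electron density into that bond and polarize it. That polarization should enrich C1 and leave C8 ready to accept electrons. The forecaster mistakenly judged this a match for the bond formation, with C1 going to S7 and C8 going to C6, though S7 is the nucleophilic end of the nitrile sulfide and C6 the electrophilic one. The forecaster concluded that the methylthio member would have the lower barrier and guessed a size for the gap.

The setting, unless another is named: electronic energy, ωB97M-V/def2-TZVP//B3LYP-D3(BJ)/def2-SVP, the gas phase, with a barrier measured from the separated molecules. The order of the two members: the blind forecast that the methylthio member would have the lower barrier holds: the barrier in electronic energy above the separated molecules at ωB97M-V/def2-TZVP//B3LYP-D3(BJ)/def2-SVP in the gas phase for the methoxymethyl member, 10.8 kcal/mol, is higher than that for the methylthio member, 9.4 kcal/mol. The blind forecast of 2.0 kcal/mol for the gap by which the methylthio member would lie below the other, both barriers taken in electronic energy above the separated molecules at ωB97M-V/def2-TZVP//B3LYP-D3(BJ)/def2-SVP in the gas phase, came out 0.6 kcal/mol too large, which counts as a hit. In the calculation, the barrier in electronic energy above the separated molecules at ωB97M-V/def2-TZVP//B3LYP-D3(BJ)/def2-SVP in the gas phase of the methylthio member lies 1.4 kcal/mol below that of the methoxymethyl member.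

Next, the transition state of each member. The group sits on C8, and the bond to ask about next is C6-C8. C6-C8 at the transition state of the methoxymethyl member, 2.33 Å, is shorter than that bond at the transition state of the methylthio member, 2.38 Å. S7-C1 stands at the other end of the alkyne, on the carbon that carries hydrogen. S7-C1 at the transition state of the methylthio member, 2.62 Å, is shorter than that bond at the transition state of the methoxymethyl member, 2.66 Å.

The next question is how far each bond has come. By bond order is meant the Wiberg bond order in the IAO basis, at B3LYP-D3(BJ)/def2-SVP. S7-C1 and C6-C8 are about equally far along at the transition state of the methoxymethyl member. Side by side, the two members are about the same in the share of its change in bond order that C6-C8 has made and the share of its change in bond order that S7-C1 has made, all at the transition state. For the place of each saddle point on its path, the transition state is early in both members.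

Both reactions close the ring, and the question left is where each one ends. For the ends of the two paths, the reaction energy in electronic energy between the separate, relaxed molecules of the two sides at ωB97M-V/def2-TZVP//B3LYP-D3(BJ)/def2-SVP in the gas phase for the methoxymethyl member, -87.1 kcal/mol, is lower than that for the methylthio member, -84.7 kcal/mol. Last comes the second pair of barriers: the barrier in electronic energy above the separated molecules at B3LYP-D3(BJ)/def2-SVP in the gas phase for the methoxymethyl member, 7.1 kcal/mol, is higher than that for the methylthio member, 6.0 kcal/mol.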